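Two ketenes join here: which atoms bond to which, and how far does the number for this step depend on the method behind it?

Start with what sits at the reacting atoms. One ketene, `FC=[C:1]=[O:5]`, has C1 doubly bonded to O5 and to a carbon that bears one fluorine and one hydrogen. The other ketene, `CC[C:2](C)=[C:7]=O`, has C2 doubly bonded to C7, and C2 bears a methyl group and an ethyl group; C7 also carries the ketene oxygen, which has no label. The product side holds one molecule, `CC[C@:2]1(C)/[C:1](=C/F)[O:5][C:7]1=O`. The step drawn here, read from left to right, is a [2+2] cycloaddition of two ketenes to a 4-alkylidene beta-lactone (the diketene type).

The product contains a four-membered ring. C2-C1 is a new bond, joining the carbon with the methyl and ethyl groups to the central carbon of the fluorinated ketene. C7-O5 is a new bond as well, and it closes the ring through the oxygen of that same ketene. C2-C7 drops to a single bond, and C1-O5 drops to a single bond. Outside the ring, C1 has its double bond to the carbon bearing fluorine, and C7 is the carbonyl carbon of the lactone. C2 now holds four different groups, and the product is drawn with a defined configuration there.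

Reaction energies are differences between the separate, relaxed molecules of the two sides; the two levels differ in how the energy is computed, not in the structures: the geometries are those of B3LYP-D3(BJ)/def2-SVP; the energies are electronic, in the gas phase. The reaction energy of this step is -42.6 kcal/mol at M06-2X/def2-TZVP, -44.6 kcal/mol at ωB97M-V/def2-TZVP: the reaction energy shifts by -2.0 kcal/mol. In this class, with 134 steps counted, the shift has its median at -1.9 kcal/mol; -2.5 kcal/mol to -1.3 kcal/mol holds eight of ten; among those counted, this step lies inside that span. With a further step of this class in hand, its reaction energy at M06-2X/def2-TZVP less 1.9 kcal/mol stands for the one at ωB97M-V/def2-TZVP, with a margin of 0.6 kcal/mol (how far that span reaches from its median); the margin is on the shift between the two levels alone, not on how accurate either level is. Worked on this step, -42.6 kcal/mol less 1.9 kcal/mol makes -44.5 kcal/mol; the calculation at ωB97M-V/def2-TZVP has -44.6 kcal/mol, 0.1 kcal/mol away, inside the margin.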